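Drawn structures come before anything else: `[CH:1](=[CH:5]\C(=O)Nc1c(C)non1)/c1ccccc1.[CH:2]1[CH:8]=[CH:9]C[CH:6]=1.c1c(Nc2c(Nc3ccccc3)c(=O)c2=O)cccc1>>c1(nonc1NC([C@@H:5]1[C@H:1]([C@@H:6]2C[C@H:9]1[CH:8]=[CH:2]2)c1ccccc1)=O)C.c1(Nc2c(=O)c(c2Nc2ccccc2)=O)ccccc1`. The drawing shows a Diels-Alder reaction of an unsaturated carbonyl compound with a squaramide beside it. Reading the drawing: the substrate has its alkene between C5 and C1, with the amide carbonyl on C5 and a phenyl group on C1. The cyclopentadiene has double bonds at C6-C2 and C8-C9, joined by the single bond C2-C8. The diphenylsquaramide stands unchanged on both sides of the arrow. Two bonds form, C1-C6 and C5-C9. As drawn, C5-C1, C6-C2 and C8-C9 drop to single bonds, and C2-C8 becomes a double bond. Things to estimate from this: the barrier and the two forming distances at the transition state.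

The forecaster saw the structures, the changing bonds, the method and what was asked, and no number. The forecaster reasoned that an amide carbonyl would be a weaker acceptor than a ketone or an ester. It thought the electron-poor furazan on nitrogen should make this amide more demanding of electrons than an ordinary one. The forecaster expected the diphenylsquaramide to bind the carbonyl and lower its acceptor orbital further. It reasoned that the phenyl group on C1 would lose its conjugation with the alkene and hinder the approach of the diene. The forecaster argued that contacts among the three molecules would count in the reference, which would push the apparent barrier up. It weighed the diphenylsquaramide's help against these costs to reach its barrier.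

For the geometry, the forecaster reasoned that polarisation by the bound carbonyl would make C1 the more electrophilic end, so C1-C6 should be shorter than C5-C9. It expected the phenyl group on C1 to hinder that bond and moderate the difference.

Now the calculation. Structures and energies were taken from a neural network potential, OrbMol v2. The potential approximates ωB97M-V/def2-TZVPD. Geometries and energies both carry a correction from a small network taught on similar steps at the potential's target DFT level. For the energies, barriers are counted from the starting minimum, in gas-phase electronic energy; at the reactant end the molecules form one complex. This step has a 20.3 kcal/mol barrier, and the blind guess of 17.0 kcal/mol for the barrier proved 3.3 kcal/mol too low. Next comes an energy of reaction of -16.8 kcal/mol from start to end of the path, where the products remain together as one complex. One conformer and arrangement of the partners was followed, and a lower one may exist.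

Now the geometry. For scale, the computation yields C1-C6 measuring 1.57 Å at the end of the path and a C5-C9 distance of 1.58 Å at the path's end. Bond orders are of Wiberg's kind, taken from GFN2-xTB. The forming bonds carry a bond order of 0.39 for C1-C6 at the saddle point and a bond order of 0.23 for C5-C9. The substrate's alkene shows a bond order of 1.40 for C5-C1. Within the cyclopentadiene the ring bonds show a bond order of 1.41 for C6-C2, a bond order of 1.40 for C2-C8 and a bond order of 1.50 for C8-C9.

The saddle point has C1-C6 measuring 2.06 Å in the transition state; the forecast of 2.12 Å for C1-C6 ended up 0.06 Å too long. For the other forming bond the optimised structure shows C5-C9 at 2.38 Å in the transition state. The forecast of 2.45 Å for C5-C9 turned out 0.07 Å too long. The drawing leaves out a hydrogen bond from a hydrogen on nitrogen of the diphenylsquaramide to a carbonyl oxygen (two bonds from C5), present at all three points. Not drawn is a hydrogen bond at all three points, from another hydrogen on nitrogen of the diphenylsquaramide to a carbonyl oxygen (two bonds from C5). The carbonyl group on the alkene lies away from the diene (exo), and the other approach is not told here.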